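On seeing `[CH3:8][C:1](=[O:2])[C:7](=O)[CH:4]=[O:9]`, the forecaster thought of the methyl group before anything else. As drawn, the methyl carbon C8 sits on the carbonyl carbon C1, which is bonded to the neighbouring carbonyl carbon C7; C7 carries the aldehyde carbon C4 with its oxygen O9. On the product side stand `[C-:1]#[O+:2]` and `[CH3:8][O:9][CH:4]=[C:7]=O`. Read from the drawings, C8-O9 forms, C8-C1 breaks and C1-C7 breaks. The labelled step is `O=[C:7]([CH:4]=[O:9])[C:1](=[O:2])[CH3:8]>>[O+:2]#[C-:1].O=[C:7]=[CH:4][O:9][CH3:8]`.

What would make this costly? The forecaster reasoned that a saturated methyl carbon has neither a lone pair nor a pi system to support a bridged arrangement. It reasoned that the methyl group would therefore have to be bound weakly to C1 and to O9 at once. To the forecaster, this transfer should be the main cost of the step.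

Would the stable products help? The forecaster argued that C1 should gain its triple-bond stabilisation only once both of its carbon-carbon bonds are almost gone. It thought the pi electrons of the C7 and C4 carbonyl groups would reorganise smoothly into the ketene unit and would give only some help. The barrier was expected to be high, yet below the cost of simply pulling the bonds apart.

What should the saddle point look like? The forecaster pictured C1-C7 stretched to roughly the point of a bond partly broken, and it pictured the new C8-O9 contact as similarly long. It judged bond making and bond breaking to be comparably advanced, and it concluded that the transition state should be central.

The data set of Grambow, Pattanaik and Green reports no path followed down from this saddle point; it checked that the motion of the imaginary mode fits the bonds that change. The saddle point and the energies at B97-D3/def2-mSVP are the set's: electronic energies in the gas phase, each side as the set optimised it, the molecules of a side together as one complex. Ours, at B3LYP-D3(BJ)/def2-SVP on the set's geometries, are the bond orders (Wiberg, IAO basis), the IAO charges and any energy named at that level.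

How long are the changing bonds? In the optimised saddle point the reacting atoms form a ring of five atoms, with C8-O9 at 2.05 Å at the transition state. On this forming bond, the forecast of 2.05 Å for C8-O9 came out exactly right, which counts as a hit. In the product side the same contact appears as C8-O9 at 1.44 Å in the products' complex.

What of the bond between the two carbonyl carbons? The computed structures have C1-C7 at 1.54 Å in the reactant and C1-C7 at 2.02 Å at the transition state. For that distance, the forecast of 2.10 Å for C1-C7 came out 0.08 Å too long, which counts as a hit.

And the methyl group's old bond? The geometries show C8-C1 at 1.51 Å in the reactant and C8-C1 at 2.32 Å at the transition state.

How far has each bond come? By bond order, C8-O9 has made 44% of its change in bond order, and C8-C1 has made 70% of its change in bond order. Beside them, C1-C7 has made 57% of its change in bond order. At the transition state, C8-O9 is less advanced than C8-C1. On average the three forming and breaking bonds stand at 57% of their change in bond order at the transition state, and the analysis adds a synchronicity of 0.89 at the transition state. As to where the saddle point lies, the blind forecast that the transition state would be central holds: this is a central transition state.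

What does the step give back? The calculation finds a 30.4 kcal/mol reaction energy. The way back has a reverse barrier of 47.3 kcal/mol above the products' complex.

How high is the climb? The forward direction has a barrier above the reactant that comes to 77.7 kcal/mol. The blind forecast of 68.0 kcal/mol for the barrier came out 9.7 kcal/mol too low.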